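Bonds first, with the whole step written out in front of me: `CN1CC[C:6](=[O:2])[C@@H](C(c2ccccc2)c2ccccc2)C1.[IrH+:3]<-1<-2<-3<-4<-5(<-[c-]6([c]1([c]2(C)[c]4([c]36C)C)C)C)[O:1]CC[NH:4]5C>>CN1CC[C@H:6]([OH:2])[C@@H](C(c2ccccc2)c2ccccc2)C1.[Ir+:3]<-1<-2<-3<-45([O:1]CC[N:4]5C)<-[c]5([c]1([c]4(C)[c]2(C)[c-]35C)C)C`. As drawn, C6-H3 and O2-H4 form, and Ir3-H3 and N4-H4 break. The step is the reduction of a carbonyl group by an iridium hydride and the amine bound beside it. Reading the organic partner, I see a piperidine ring with a methyl group on its nitrogen, the ketone at C6 with O2 as its oxygen, and a diphenylmethyl group on the ring carbon beside C6, which is a stereocentre. Behind energies and coordinates stands OrbMol v2 (a neural network potential). Now the metal partner. In the starting complex Ir3 carries pentamethylcyclopentadienyl and an amino alkoxide. An ethylene chain joins O1 to N4, N4 also holds a methyl group and H4, and H3 sits on Ir3.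

Two things the drawing leaves open come first. Do the partners travel through the step as separate molecules? The two molecules lie together as a single complex at the start and at the end. What net charge does that metal partner carry? The charges drawn on the metal and on its ring cancel, and the complex is neutral.

Now the shapes, point by point. In the starting form Ir3-H3 is 1.60 Å, at the top of the barrier 1.91 Å, and N4-H4 is 1.02 Å in the starting form and 1.11 Å at the top of the barrier. What happens to the carbonyl group and to the ligand's hold on the metal while the hydrogens travel? O2-C6 passes from 1.21 Å through 1.31 Å at the top of the barrier to 1.42 Å. In the starting form Ir3-N4 is 2.16 Å, at the top of the barrier 2.12 Å, in the final form 1.96 Å. Ir3-O1 stands at 2.02 Å at the top of the barrier, against 2.07 Å in the starting form and 1.98 Å in the final form. Do the two hydrogens go in step, or does one lead? The hydride still bridges metal and carbon at the transition state, nearer to carbon, while the proton is on the move. The angle Ir3-H3-C6 is 143° at the top of the barrier. At the top of the barrier C6-H3 is 1.27 Å, in the final form 1.09 Å. No length is given for O2-H4 at the saddle point, where the method is less certain. In the final form O2-H4 measures 0.98 Å.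

Then the energy bookkeeping. OrbMol v2 approximates ωB97M-V/def2-TZVPD, and a small network taught at this level on like steps corrected the electronic energies. How tall is the climb from the ketone complex, and where does the path finish? Values are gas-phase electronic energy, measured from the starting minimum. The step faces a barrier that comes to 17.5 kcal/mol. Just one starting arrangement and conformer of the partners was followed. The end lies 3.7 kcal/mol below the start. This is a single step of the cycle, from a complex taken as formed. One last note for my own accounts: zero-point energy is left out of the electronic energies, while a hydrogen moves in this step.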